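Let us put the step on the board: `O=[c:6]1[o:1][n:7][c:5](-[c:8]2ccc(C(F)F)o2)[o:3]1>>O=[C:6]=[O:1].FC(F)c1cc[c:8]([N:7]=[C:5]=[O:3])o1`. C5 carries the furan ring through C8, and that furan ring bears a difluoromethyl group. In the five-membered ring, C5 is bonded to N7 and O3, while C6 is bonded to O1 and O3 and carries the exocyclic oxygen. The step drawn here, read from left to right, is a loss of carbon dioxide from a dioxazolone to an isocyanate (the Lossen type). Reading the two sides against each other, we see that C8-N7 forms, while C8-C5, N7-O1 and C6-O3 break. C6 leaves with O1 and the exocyclic oxygen, and C5, N7 and O3 stay with the furan ring.

How high should this climb be? The forecaster pictured all four changes in one event, with C8 bridging C5 and N7. The forecaster reasoned that the weak nitrogen-oxygen bond would keep the climb down. The forecaster argued that reorganising three bonds at once would push the other way. The forecaster thought the furan ring could stabilise that bridging arrangement, and it judged the remote difluoromethyl group to offset this slightly. The forecaster expected the step to run downhill, since carbon dioxide should be an exceptionally stable product. The forecaster reasoned that the isocyanate would gain conjugation with the furan ring, and it reasoned that destroying the weak ring bond would pay as well.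

Before we write any energy down, we agree on one convention: the level is ωB97M-V/def2-TZVP//B3LYP-D3(BJ)/def2-SVP in the gas phase, the energies are given in electronic energy and a barrier is counted from the reactant at its lowest located minimum, unless something else is named. For this saddle point the calculation gives a 43.7 kcal/mol barrier above the reactant at its lowest located minimum, in electronic energy at ωB97M-V/def2-TZVP//B3LYP-D3(BJ)/def2-SVP in the gas phase. As for the height of the saddle point, the blind forecast of 31.0 kcal/mol for the barrier in electronic energy above the reactant at its lowest located minimum at ωB97M-V/def2-TZVP//B3LYP-D3(BJ)/def2-SVP in the gas phase proved 12.7 kcal/mol too low.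

Now we go through the kinds of energy, one at a time. Next on the board stands a 40.7 kcal/mol barrier above the reactant at its lowest located minimum, in electronic energy with zero-point energy at ωB97M-V/def2-TZVP//B3LYP-D3(BJ)/def2-SVP in the gas phase. The enthalpy of activation is the heat content of the saddle point minus that of the reactant, with thermal motion included, at constant pressure. That quantity stands at a 41.4 kcal/mol barrier above the reactant at its lowest located minimum, in enthalpy at ωB97M-V/def2-TZVP//B3LYP-D3(BJ)/def2-SVP in the gas phase. Then comes a 39.6 kcal/mol barrier above the reactant at its lowest located minimum, in free energy (harmonic, 1 atm) at ωB97M-V/def2-TZVP//B3LYP-D3(BJ)/def2-SVP in the gas phase. The treatment of the low modes brings a 40.0 kcal/mol barrier above the reactant at its lowest located minimum, in free energy (low modes after Grimme, 1 atm) at ωB97M-V/def2-TZVP//B3LYP-D3(BJ)/def2-SVP in the gas phase. The standard state is the last thing we vary, and it brings a 39.6 kcal/mol barrier above the reactant at its lowest located minimum, in free energy (harmonic, 1 M) at ωB97M-V/def2-TZVP//B3LYP-D3(BJ)/def2-SVP in the gas phase beside a 40.0 kcal/mol barrier above the reactant at its lowest located minimum, in free energy (low modes after Grimme, 1 M) at ωB97M-V/def2-TZVP//B3LYP-D3(BJ)/def2-SVP in the gas phase.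

Where does the step lead? The path closes with a reaction energy of -44.3 kcal/mol between the minima at the two ends of the path, in electronic energy at ωB97M-V/def2-TZVP//B3LYP-D3(BJ)/def2-SVP in the gas phase. The same ends give a reaction energy of -48.4 kcal/mol between the minima at the two ends of the path, in electronic energy at B3LYP-D3(BJ)/def2-SVP in the gas phase. The calculation also has a reaction energy of -41.4 kcal/mol between the separate, relaxed molecules of the two sides, in electronic energy at ωB97M-V/def2-TZVP//B3LYP-D3(BJ)/def2-SVP in the gas phase. The blind forecast of -46.0 kcal/mol for the reaction energy in electronic energy between the separate, relaxed molecules of the two sides at ωB97M-V/def2-TZVP//B3LYP-D3(BJ)/def2-SVP in the gas phase proved 4.6 kcal/mol too low.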